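The question asks which bonds change in `COc1ccc([C:3](=[O:4])/[CH:2]=[C:7](/C(F)(F)F)[O:6][SiH3:9])cc1>>COc1ccc(/[C:3]([O:4][SiH3:9])=[CH:2]/[C:7](C(F)(F)F)=[O:6])cc1`, where the barrier of this step stands within its class, and what to allow for on a next step of that class. O4-Si9 has to be made and O6-Si9 has to be broken. The step drawn here, read from left to right, is a 1,5-shift of a silyl group between the two oxygens of a silyl enol ether of a 1,3-dicarbonyl compound. The reactant `COc1ccc([C:3](=[O:4])/[CH:2]=[C:7](\[O:6][SiH3:9])C(F)(F)F)cc1` is a neutral molecule built on the open three-carbon chain C3, C2, C7. C3 is a ketone carbon: it carries the double bond to O4, a benzene ring with a methoxy group para to C3, and a single bond to C2. C2 bears one hydrogen and is joined by a double bond to C7. C7 carries the trifluoromethyl group and O6, and O6 carries the silyl group, whose silicon Si9 bears three hydrogens. The double bond C2-C7 is drawn with C3 and O6 on the same side, and the trifluoromethyl group stands opposite C3. The silyl group passes from O6 to O4, and the bonds of the chain change with it: C3-C2 rises to a double bond, O4-C3 drops to a single bond, C2-C7 drops to a single bond, and C7-O6 rises to a double bond. The product `COc1ccc(/[C:3](=[CH:2]/[C:7](=[O:6])C(F)(F)F)[O:4][SiH3:9])cc1` is an isomer of the reactant. What is new in it is a silyl enol ether at C3, where O4 now bears Si9, and a trifluoromethyl ketone at C7, where O6 now bears no silicon. Its new double bond C3-C2 is drawn with O4 and C7 on the same side. On geometries from B3LYP-D3(BJ)/def2-SVP throughout: electronic energies in the gas phase, with barriers from the reactant at its lowest located minimum. -0.8 kcal/mol: by so much this step's barrier moves from M06-2X/def2-TZVP, 7.0 kcal/mol, to ωB97M-V/def2-TZVP, 6.2 kcal/mol. That move has a median of -1.4 kcal/mol in its class (49 steps computed alike) and runs from -1.9 kcal/mol to -0.8 kcal/mol in eight of ten: this step lies at the upper edge of that span. In eight of ten or more of these steps the class's median, added to the barrier at M06-2X/def2-TZVP, gave the barrier at ωB97M-V/def2-TZVP to within 0.6 kcal/mol: on a next step of the class computed alike allow for that much. On this step itself 7.0 kcal/mol with the median added gives 5.6 kcal/mol, 0.6 kcal/mol from the 6.2 kcal/mol at ωB97M-V/def2-TZVP: within that allowance.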